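Notes on this step: `C[C@@H](O)[C@H]1C(=O)N2C(C(=O)O)=C(S[C@H]3C[C@@H](Cc4ccccc4)[N@@H+:10]([C@](Oc4ccccc4)(OC(C)(C)C)[O-:7])C3)[C@H](C)[C@H]12.c1cc[c:4]([nH:5]c1)=[O:3]>>CC(C)(O[C@]([OH:7])([N:10]1[C@H](Cc2ccccc2)C[C@@H](C1)SC1=C(N2[C@H]([C@H]1C)[C@H](C2=O)[C@H](O)C)C(O)=O)Oc1ccccc1)C.c1ccc[c:4]([OH:3])[n:5]1`

The forecaster thought of a bifunctional shuttle on seeing these structures. It pictured the pyridone bridging two sites of the substrate.

Reading the drawing: N10 bears the positive charge and carries H10, and O7 bears the negative charge on the carbon bound to N10. In the pyridone, N5 carries H5 and O3 sits on C4. Two bonds form, O7-H5 and H10-O3, and two break, N10-H10 and N5-H5. O3-C4 turns into a single bond.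

Barrier first. The forecaster reasoned that charge separation across nearby atoms would be very costly in the gas phase. Neutralising it should release a great deal of energy, more than enough to pay for the hydroxypyridine tautomer, which the forecaster mistook for the less stable one; in the gas phase it is slightly more stable than the pyridone. The reactant minimum should be shallow. The forecaster judged the proton on N10 to be unusually acidic because the neighbouring carbon carried three oxygens. The forecaster inferred a figure for the barrier from these points.

Then the two lengths. The forecaster reasoned that O7 would be by far the strongest base present. It expected N5-H5 to be polarised strongly towards O7. H5 should therefore stand close to O7 in the transition state, with O7-H5 longer than a finished hydroxyl bond. The forecaster thought H10 would be pulled towards O3, and that O3 would become more basic as the pyridone lost H5. N10-H10 should be only moderately stretched, since an exothermic step should need only partial transfer at the top.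

Now the calculation.

The change drawn is a proton relay by way of 2-pyridone that turns a zwitterionic tetrahedral adduct into the neutral form.

OrbMol v2 (a neural network potential) yielded both geometries and energies.

The measure is gas-phase electronic energy, from the minimum at the start of the path; at the reactant end the molecules lie together as one complex.

On the energy balance of the step, the calculation shows a reaction energy that comes to -0.5 kcal/mol between the minima at either end, where the products stay together as one complex. At this level, and between these minima, the step releases less energy than the forecaster expected. Now the height. The reactants face a 5.5 kcal/mol barrier. The blind guess of 3.0 kcal/mol for the barrier turned out 2.5 kcal/mol too low. The start is one located arrangement of the partners, in one conformer, which need not be the lowest.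

On to the geometry, beginning with the two protons in the reactants. The pyridone has N5-H5 at 1.05 Å at the reactant end, and the substrate has N10-H10 measuring 1.05 Å at the path's start. In the products, the two new hydroxyl bonds show O7-H5 measuring 1.00 Å at the path's product end and an H10-O3 distance of 1.00 Å at the product end of the path.

GFN2-xTB gave the bond orders, of Wiberg's kind. Around H5, the saddle point has O7-H5 with a bond order of 0.53 at the transition state and N5-H5 with a bond order of 0.33. Around H10, the same structure has N10-H10 with a bond order of 0.61 and H10-O3 with a bond order of 0.27. On the pyridone ring it has O3-C4 with a bond order of 1.36.

Distances in that structure next. The pyridone's two contacts are an N5-H5 distance of 1.38 Å in the transition structure and an H10-O3 distance of 1.39 Å at the saddle point. At N10 the calculation returns N10-H10 of length 1.14 Å in the transition state. The forecast of 1.14 Å for N10-H10 proved right to the printed digit.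

One distance remains, the one at O7. The computed structure has an O7-H5 separation of 1.13 Å at the saddle point. The guess of 1.20 Å for O7-H5 came out 0.07 Å too long. The potential was fitted to ωB97M-V/def2-TZVPD. A correction fitted to DFT on like steps lowered the energy of the saddle point by three tenths of a kcal/mol. Zero-point energy is missing from the electronic energies, while a hydrogen moves in this step.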